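`CC(O)/[C:3]([OH:6])=[CH:5]/O.C[CH:4]=[CH2:7]`

On the double bond C3-C5 of the first molecule, C3 carries the hydroxyl group O6-H6 and a hydroxyethyl group, and C5 carries a second hydroxyl group and one hydrogen. On the double bond C4-C7 of propene, C4 carries the methyl group and C7 is the methylene end. The reaction as drawn is `CC(O)/[C:3]([OH:6])=[CH:5]/O.C[CH:4]=[CH2:7]>>CC(O)[C:3](=[O:6])[CH:5](O)[CH:4](C)[CH3:7]`. The drawn product has lost both carbon-carbon double bonds: C3 is now a ketone carbon, C5 keeps its hydroxyl group and is joined to C4, and C4 bears two methyl groups, one of which is C7 with the former H6 on it.

The labels give the account bond by bond. H6 leaves O6 and lands on C7: C7-H6 forms and O6-H6 breaks. C5-C4 forms as the new carbon-carbon bond. C3-O6 rises to a double bond. C5-C3 drops to a single bond, and C4-C7 drops to a single bond. Two bonds form, one breaks, and three change their order. At the transition state the reacting atoms H6, O6, C3, C5, C4 and C7 form a ring of six atoms.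

From these structures one would expect a thermal ene-type step, with the enol as the hydrogen source and propene as the partner that takes up H6. The forecaster judged propene to be unactivated and the enol to be only modestly nucleophilic. It reasoned that the neighbouring groups would offer little extra push. It concluded that this pair would need a lot of thermal energy. The forecaster reasoned that the hydroxyl proton would begin to add to C7. Positive character should then develop at C4 for C5 to capture. It expected C7-H6 to change before C5-C4. The forecaster reasoned that C5-C4 would still be forming past the saddle, so it judged the transition state to be late, a mistaken inference, since a lagging bond points, if anything, to an earlier transition state. It expected a single saddle with no intermediate, so it concluded that the path would run in one concerted stage.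

The calculation now takes over. For what comes, barriers are counted from the complex of the two partners; unless something else is named they are given in electronic energy, in the gas phase, at B3LYP-D3(BJ)/def2-SVP. Along with that, by bond order is meant the Wiberg bond order in the IAO basis, by charge the IAO charge. Along the path the atoms to watch are H6 with its two neighbours O6 and C7, and the pair C5 and C4. At 2% of the stretch of the path in which the bonds change the electronic energy at B3LYP-D3(BJ)/def2-SVP in the gas phase is 13.0 kcal/mol above the complex of the two partners, with C7-H6 at 1.89 Å (bond order 0.07), C5-C4 at 2.71 Å (0.04), O6-H6 at 0.98 Å (0.78).

Where does the transition state lie? The transition state comes at 32% of the stretch of the path in which the bonds change. On its position along the path, the blind forecast that the transition state would be late does not hold: judged by how far the bond changes have come, the transition state is central. The height of that point comes next. The saddle carries a 27.1 kcal/mol barrier in electronic energy above the complex of the two partners at B3LYP-D3(BJ)/def2-SVP in the gas phase. Beside it, the calculation has a 33.6 kcal/mol barrier in electronic energy above the complex of the two partners at ωB97M-V/def2-TZVP//B3LYP-D3(BJ)/def2-SVP in the gas phase. Regarding the height, the blind forecast of 35.0 kcal/mol for the barrier in electronic energy above the complex of the two partners at B3LYP-D3(BJ)/def2-SVP in the gas phase came out 7.9 kcal/mol too high.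

Do the bonds change together or one after the other? C7-H6 is further along than C5-C4 at the transition state, and at the transition state, O6-H6 is further along than C5-C4. At the transition state, O6-H6 and C7-H6 are about equally far along. At which point of the stretch is each of the three bonds half changed? C7-H6 is half changed at 32% of the stretch of the path in which the bonds change, C5-C4 is half changed at 47% of that stretch, and O6-H6 is half changed at 32% of that stretch. The blind forecast that C7-H6 would change before C5-C4 along the path has the numbers leaning in its favour: they put C7-H6 ahead, though not by enough on every measure for a firm call. The forecast that the path would run in one stage holds: the path has a single stage.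

The next place to look is the far side of the saddle, at the same three bonds. At 49% of the stretch of the path in which the bonds change the electronic energy at B3LYP-D3(BJ)/def2-SVP in the gas phase is 19.8 kcal/mol above the complex of the two partners, with C7-H6 at 1.12 Å (bond order 0.80), C5-C4 at 2.34 Å (0.50), O6-H6 at 1.61 Å (0.12). The point at 49% of that stretch is not the path's end: its energy stands 45.6 kcal/mol above the minimum at the product end of the path. The step has a reaction energy of -25.8 kcal/mol in electronic energy between the minima at the two ends of the path at B3LYP-D3(BJ)/def2-SVP in the gas phase.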